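Study notes on one step, structures first: `[H]/N=[C:4](N)\[C:2](=N/[H])[NH:6][C:7](C)=O>>[H]/N=[C:4](/N)[C:7](C)=O.N=[C:2]=[NH:6]`.

The forecaster's first thought was that an acetyl group would be moving from the amide nitrogen N6 over to the amidine carbon C4 in a single concerted shift. It reasoned that the same event would cut C2 loose from C4.

Reading the drawing for my own use. In the reactant, C2 carries an imine nitrogen, the nitrogen N6 and the carbon C4. C4 carries an imine nitrogen and an amino nitrogen. N6 is joined to the acetyl carbon C7, whose other neighbours are a methyl group and the carbonyl oxygen. The right-hand side has two molecules: `[H]/N=[C:4](/N)[C:7](C)=O`, where C7 now sits directly on C4, and `N=[C:2]=[NH:6]`, which keeps C2, N6 and the imine nitrogen of C2. So C7-C4 forms, N6-C7 breaks, C2-C4 breaks and N6-C2 rises to a double bond. The reacting atoms C4, C2, N6 and C7 make up a ring of four atoms at the transition state.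

The forecaster pictured that ring as the heart of the problem. It reasoned that a four-centre arrangement would force poor orbital overlap. It thought the frameworks around C4 and N6 would have to bend out of their planar conjugation, and that this would have to be paid for. The forecaster argued that the two nitrogens on C4 would let it act as a nucleophile toward the carbonyl carbon C7, a mistaken premise, since an amidine is electrophilic at carbon and nucleophilic at its imine nitrogen. It expected the departing fragment to be stable enough to help the cleavage along. Even so, the forecaster concluded that breaking a carbon-carbon bond and an amide carbon-nitrogen bond inside the ring would keep the cost high.

For the geometry, the forecaster pictured C4 closing in on C7 to the distance of a partly made carbon-carbon bond. N6-C7 should be stretched beyond a normal amide bond and still be unsevered. C2-C4 should be partly broken as well. The forecaster judged that making and breaking would have come comparable distances. The transition state should therefore stand midway along the path, neither clearly early nor clearly late.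

Now the calculation, energy before geometry. The level is ωB97M-V/def2-TZVP//B3LYP-D3(BJ)/def2-SVP in the gas phase and the energies are given in electronic energy, unless something else is named; a barrier is counted from the minimum at the reactant end of the path. The climb to the saddle point is the thing to look at next. With the saddle point and the minima on both sides kept as optimised at B3LYP-D3(BJ)/def2-SVP, the barrier in electronic energy above the minimum at the reactant end of the path in the gas phase comes to 81.3 kcal/mol at B3LYP-D3(BJ)/def2-SVP, 84.3 kcal/mol at M06-2X/def2-TZVP and 84.8 kcal/mol at ωB97M-V/def2-TZVP. The blind forecast of 42.0 kcal/mol for the barrier in electronic energy above the minimum at the reactant end of the path at ωB97M-V/def2-TZVP//B3LYP-D3(BJ)/def2-SVP in the gas phase came out 42.8 kcal/mol too low. Across the whole step the calculation has a 17.0 kcal/mol reaction energy in electronic energy between the minima at the two ends of the path at ωB97M-V/def2-TZVP//B3LYP-D3(BJ)/def2-SVP in the gas phase.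

On to the saddle point itself. It carries a single imaginary frequency of 674i cm-1, and the path runs in one stage.

Now the bonds one at a time, beginning with the new carbon-carbon bond. The optimised structures have a C7-C4 distance of 1.54 Å at the product end of the path and a C7-C4 distance of 1.88 Å at the transition state. The forecast of 2.05 Å for C7-C4 came out 0.17 Å too long.

Next comes the bond that ties the acetyl carbon to the amide nitrogen. The computed path takes it from an N6-C7 distance of 1.40 Å at the reactant end of the path to an N6-C7 distance of 1.57 Å at the transition state. The forecast of 1.60 Å for N6-C7 came out 0.03 Å too long, which counts as a hit.

The remaining bond to look at is the old carbon-carbon link, which starts with a C2-C4 distance of 1.52 Å at the reactant end of the path and stands at a C2-C4 distance of 2.11 Å at the transition state. C7-C4 at the transition state, 1.88 Å, is shorter than C2-C4, 2.11 Å.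

Bond orders are next. Charges are IAO charges and bond orders are Wiberg bond orders in the IAO basis, at B3LYP-D3(BJ)/def2-SVP. The saddle point has C7-C4 with a bond order of 0.51 at the transition state, C2-C4 with a bond order of 0.26 and N6-C7 with a bond order of 0.72. The bond order of C2-C4 at the transition state, 0.26, is smaller than that of N6-C7, 0.72. Inside the fragment that leaves, the calculation has N6-C2 with a bond order of 1.44 at the transition state.

How far has each bond come on its own scale? C7-C4 stands at 55% of its change in bond order, and C2-C4 stands at 72% of its change in bond order. N6-C7 stands at 34% of its change in bond order. The imaginary mode adds its own view of the same atoms. Of the stretching of the three forming and breaking bonds in the imaginary mode, C2-C4 makes up 54%. Across the three bonds, on average the three forming and breaking bonds stand at 54% of their change in bond order at the transition state, alongside a synchronicity of 0.82 at the transition state. The blind forecast that the transition state would be central holds: the saddle point is central.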